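How high is the barrier when a ruthenium carbene meets the alkene it holds? The drawing sets the case out.

`[Ru:4]<-1(=[CH:3]C)([Cl:5])(<-[C]2N(C)C(=C(C)N2C)C)(<-[CH:6](=[CH2:1]1)c1c(NC)c(=O)n(nc1C)C)[Cl:2]>>[Ru:4]1([Cl:5])([C@H:3](C)[CH2:1][C@@H:6]1c1c(NC)c(n(nc1C)C)=O)(<-[C]1N(C)C(C)=C(C)N1C)[Cl:2]`

What happens here is a cycloaddition of a bound alkene to a ruthenium-carbon double bond. An arrow in the drawing marks a ligand atom that lends electrons to the metal, and arrows from neighbouring carbons stand for one side-on hold. The ligands on Ru4 at the start include a tetramethyl imidazolylidene carbene and two chloride ligands. Ru4 also carries an ethylidene unit through C3, which bears a methyl group and a hydrogen, and the alkene C6-C1. C1 is a terminal methylene; C6 bears a six-membered pyridazinone ring with methylamino and methyl groups on it. As drawn, C3-C1 forms; the side-on hold of the alkene gives way to a bond from C6 to Ru4. The end form contains a four-membered ring of Ru4, C3, C1 and C6, and the carbene and both chlorides stay on the metal. The drawing also assigns a configuration at C3 and at C6.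

The neural network potential OrbMol v2 produced energies and coordinates; OrbMol v2 imitates ωB97M-V/def2-TZVPD, and a small network trained at this level on similar steps corrected both geometries and energies. All three points were treated with paired spins, as a singlet. The drawing leaves the path itself open. How far apart are C3 and C1 at the top of the barrier? Does C1 keep contact with the metal once the ring exists? What becomes of the angle at the metal inside the ring, and of the angle through the chlorides? And how much energy separates the three points?

The forming bond comes first. C3-C1 is 2.23 Å at the top of the barrier and 1.61 Å in the final form. The bonds of the old framework follow. C6-C1 is 1.36 Å in the starting form, 1.40 Å at the top of the barrier and 1.57 Å in the final form. Ru4-C3 passes from 1.81 Å in the starting form to 1.84 Å at the top of the barrier and to 1.94 Å in the final form. The contacts of the metal with the alkene carbons come next. Ru4-C6 moves from 2.21 Å at the top of the barrier to 1.97 Å in the final form. Ru4-C1 passes from 2.29 Å at the top of the barrier to 2.20 Å in the final form. At the end C1 touches Ru4, a contact that is not drawn. The angles complete the shape. In the starting form the angle C3-Ru4-C6 is 112°, at the top of the barrier 100°, in the final form 89°. The angle Cl5-Ru4-Cl2 is 173° in the starting form, 179° at the top of the barrier and 175° in the final form.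

The energies remain. Zero-point energy is left out of the electronic energies. Gas-phase electronic energy is meant, counted from the first minimum. Along this path the system crosses a saddle point 1.2 kcal/mol above the start. A single initial conformer lies behind the barrier. The step ends 2.7 kcal/mol below its start. The same profile gives 3.9 kcal/mol for the reverse step. In one direction, forward or back, the barrier is near the method's error.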